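Read as drawn, the diene `[CH:9]1=[CH:6]C[CH:3]=[CH:1]1` is a five-membered carbocycle whose two double bonds, C6-C9 and C1-C3, are joined through C9-C1, while a methylene group links C6 and C3. The other molecule, `CO/[CH:8]=[CH:7]/C=O`, carries a methoxy group on C8 and a formyl group on C7, one at each end of its double bond. In the product `CO[C@@H:8]1[C@@H:7](C=O)[C@@H:3]2[CH:1]=[CH:9][C@H:6]1C2` two new bonds appear: C6-C8 forms and C3-C7 forms. C9-C1 rises to a double bond, while C6-C9, C1-C3 and C8-C7 each drop to a single bond. The reacting atoms form a ring of six atoms at the transition state, which is exo and has the diene s-cis.

One saddle point, then, but how high is it, and how does the answer depend on the kind of energy, the level and the medium in which it is quoted? A convention comes before any value: the level is ωB97M-V/def2-TZVP//B3LYP-D3(BJ)/def2-SVP in the gas phase and the energies are given in electronic energy, unless something else is named; a barrier is counted from the separated molecules. On that footing the calculation finds a barrier in electronic energy above the separated molecules at ωB97M-V/def2-TZVP//B3LYP-D3(BJ)/def2-SVP in the gas phase that comes to 21.2 kcal/mol.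

The kinds of energy are taken in turn. With vibrational zero points included, the step shows a barrier in electronic energy with zero-point energy above the separated molecules at ωB97M-V/def2-TZVP//B3LYP-D3(BJ)/def2-SVP in the gas phase that comes to 23.0 kcal/mol. The thermal terms then lead to a barrier in enthalpy above the separated molecules at ωB97M-V/def2-TZVP//B3LYP-D3(BJ)/def2-SVP in the gas phase that comes to 22.2 kcal/mol. What does the passage to free energy do? At the geometry's own level, going from electronic energy to free energy (harmonic, 1 atm) at B3LYP-D3(BJ)/def2-SVP in the gas phase raises the barrier, counted from the separated molecules, by 14.8 kcal/mol. The corresponding value is a barrier in free energy (harmonic, 1 atm) above the separated molecules at ωB97M-V/def2-TZVP//B3LYP-D3(BJ)/def2-SVP in the gas phase that comes to 36.0 kcal/mol. The treatment after Grimme places the entropy of every vibration between that of a harmonic oscillator and that of a free rotor, closer to the rotor the softer the vibration, and leaves zero-point energy and enthalpy harmonic. With it, the computed result is a barrier in free energy (low modes after Grimme, 1 atm) above the separated molecules at ωB97M-V/def2-TZVP//B3LYP-D3(BJ)/def2-SVP in the gas phase that comes to 36.2 kcal/mol. Changing the standard state as well yields a barrier in free energy (low modes after Grimme, 1 M) above the separated molecules at ωB97M-V/def2-TZVP//B3LYP-D3(BJ)/def2-SVP in the gas phase that comes to 34.3 kcal/mol.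

Next comes the level of theory, with the geometries kept fixed. Side by side, the barrier in electronic energy above the separated molecules in the gas phase, always with the saddle point and the minima on both sides as optimised at B3LYP-D3(BJ)/def2-SVP, comes to 15.3 kcal/mol at B3LYP-D3(BJ)/def2-SVP, 20.9 kcal/mol at ωB97X-D/6-311+G(d,p), 18.3 kcal/mol at ωB97X-D/def2-SVP and 21.2 kcal/mol at ωB97M-V/def2-TZVP. Against the level of the geometry, going from B3LYP-D3(BJ)/def2-SVP to ωB97X-D/def2-SVP//B3LYP-D3(BJ)/def2-SVP, in electronic energy in the gas phase, raises the barrier, counted from the separated molecules, by 3.1 kcal/mol. Likewise, going from B3LYP-D3(BJ)/def2-SVP to ωB97X-D/6-311+G(d,p)//B3LYP-D3(BJ)/def2-SVP, in electronic energy in the gas phase, raises the barrier, counted from the separated molecules, by 5.6 kcal/mol.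

The medium is the remaining variable, examined with four continuum descriptions. For toluene, going from the gas phase to a conductor-like polarizable continuum model of toluene at B3LYP-D3(BJ)/def2-SVP, in electronic energy, moves the barrier, counted from the separated molecules, by 1.0 kcal/mol, which counts as about the same, and going from the gas phase to the SMD (solvation model based on density) continuum model of toluene at B3LYP-D3(BJ)/def2-SVP, in electronic energy, raises the barrier, counted from the separated molecules, by 1.9 kcal/mol. For acetonitrile, going from the gas phase to a conductor-like polarizable continuum model of acetonitrile at B3LYP-D3(BJ)/def2-SVP, in electronic energy, raises the barrier, counted from the separated molecules, by 1.7 kcal/mol, and going from the gas phase to the SMD (solvation model based on density) continuum model of acetonitrile at B3LYP-D3(BJ)/def2-SVP, in electronic energy, raises the barrier, counted from the separated molecules, by 2.4 kcal/mol.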